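Which bonds between the labelled atoms must be made, and which must change, in `COC(=O)[N-:8]/[N+:9](C)=[N:1]/C.FC(F)[C:3]#[CH:7]>>COC(=O)[N:8]1[N:9](C)[N:1](C)[C:3](C(F)F)=[CH:7]1`?

As drawn, from left to right, this step is a 1,3-dipolar cycloaddition of an azimine to an alkyne.

Two bonds form, N1-C3 and N8-C7. N1-N9 drops to a single bond, and C3-C7 drops to a double bond. N9-N8 is drawn as a single bond on both sides of the arrow. No bond breaks as drawn.

What does the azimine bring to these bonds? In `C/[N:1]=[N+:9](\C)[N-:8]C(=O)OC` three nitrogen atoms form an open chain with N9 in the middle. N8, at one end, carries a formal negative charge and a methoxycarbonyl group. N9 carries a formal positive charge and a methyl group, and it is joined to N1 by the double bond. N1, at the other end, carries a methyl group as well.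

What does the alkyne bring? In `[CH:7]#[C:3]C(F)F` the triple bond joins C3 and C7. C3 is the inner alkyne carbon and carries a difluoromethyl group. C7 is the terminal carbon and carries a single hydrogen.

Which end of the azimine meets which end of the alkyne? The methyl-bearing end, N1, is joined to the substituted carbon, C3. The end with the methoxycarbonyl group, N8, is joined to the hydrogen-bearing carbon, C7.

What is new in the product? `COC(=O)N1C=C(C(F)F)N(C)N1C` has a ring of five atoms, three nitrogen and two carbon, with the double bond between its two carbon atoms. The formal charges are gone, and every reacting atom keeps the group it brought.

Barriers from the complex of the two partners, in electronic energy, in the gas phase, on geometries optimised at B3LYP-D3(BJ)/def2-SVP. From the separated molecules this step's barrier at B3LYP-D3(BJ)/def2-SVP reads 1.3 kcal/mol; they first bind to a complex 11.4 kcal/mol below them, and from that complex the barriers here are counted. The depth of the complex is no sharp number here: in a double-zeta basis close partners borrow each other's basis functions, and that lowers both the complex and the transition state by a few kcal/mol against the separated molecules.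

From B3LYP-D3(BJ)/def2-SVP to B3LYP-D3(BJ)/def2-TZVP this step's barrier goes from 12.7 kcal/mol to 14.4 kcal/mol: by +1.7 kcal/mol. Eight of ten of the 304 steps of its class computed alike show a move between +1.6 kcal/mol and +2.8 kcal/mol, with a median of +2.2 kcal/mol: this step lies inside that span. Add the class's median to a barrier at B3LYP-D3(BJ)/def2-SVP: in eight of ten or more of these steps the sum lay within 0.6 kcal/mol of the barrier at B3LYP-D3(BJ)/def2-TZVP; on a next step of the class allow for as much. This step's own sum, 14.9 kcal/mol, misses its barrier at B3LYP-D3(BJ)/def2-TZVP by 0.5 kcal/mol: within the allowance; with nothing added the two barriers lie 1.7 kcal/mol apart; this step is itself among the 304 steps counted.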